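I start with the drawings. The nitrile oxide `[O-:1][N+:4]#[C:2]C1CC1` carries a cyclopropyl group on C2. Its twin `[CH:2]#[N+:4][O-:1]` carries a hydrogen there, and nothing else differs. The partner in both is `[CH2:8]=[C:5](C)C`, with two methyl groups on C5 and a methylene end at C8. I read off the new bonds: C2-C5 forms and O1-C8 forms. C5-C8 drops to a single bond, and C2-N4 drops to a double bond. That puts the changed group on an atom that gains a bond, and C5, with its methyl groups, is the carbon that C2 must bind.

Now the forecast from the structures. The forecaster reasoned that a hydrogen on C2 should reach C5 at no cost from the methyl groups. The forecaster thought the cyclopropyl ring would donate into the dipole and weaken its key interaction with the alkene. It reasoned that the ring would also add a repulsive contact at C5. The forecaster expected both effects to push one way and the hydrogen member to have the lower barrier. It also guessed how wide the gap would be.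

Barriers are counted from the separated molecules; unless something else is named they are given in electronic energy, in the gas phase, at ωB97M-V/def2-TZVP//B3LYP-D3(BJ)/def2-SVP. On the order of the two members, the blind forecast that the hydrogen member would have the lower barrier does not hold: the barrier in electronic energy above the separated molecules at ωB97M-V/def2-TZVP//B3LYP-D3(BJ)/def2-SVP in the gas phase for the cyclopropyl member, 17.4 kcal/mol, is lower than that for the hydrogen member, 18.6 kcal/mol. The blind forecast of 3.5 kcal/mol for the gap by which the hydrogen member would lie below the other, both barriers taken in electronic energy above the separated molecules at ωB97M-V/def2-TZVP//B3LYP-D3(BJ)/def2-SVP in the gas phase, came out 4.7 kcal/mol too large. I fix the effect of the swap: with the cyclopropyl group on C2, the barrier in electronic energy above the separated molecules at ωB97M-V/def2-TZVP//B3LYP-D3(BJ)/def2-SVP in the gas phase of the cyclopropyl member lies 1.2 kcal/mol below that of the hydrogen member.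

Next I open up each transition state. By bond order is meant the Wiberg bond order in the IAO basis, by charge the IAO charge, at B3LYP-D3(BJ)/def2-SVP. I go to the atom that carries the change, and that atom is C2. The charge on C2 at the transition state of the cyclopropyl member, 0.02 e, is more positive than that at the transition state of the hydrogen member, -0.15 e. Then I turn to the forming bonds and the other reacting atoms. The two members are about the same in the mean share of their change in bond order that the two forming bonds have made, the charge on O1, the charge on C5, the charge on C8 and the synchronicity, all at the transition state. I place the saddle point on the path. The transition state is early in both members.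

Where does each step end? The products are the five-membered rings `CC1(C)CON=C1C1CC1` and `CC1(C)C=NOC1`. The reaction energy in electronic energy between the separate, relaxed molecules of the two sides at ωB97M-V/def2-TZVP//B3LYP-D3(BJ)/def2-SVP in the gas phase for the cyclopropyl member, -47.3 kcal/mol, is lower than that for the hydrogen member, -46.2 kcal/mol. I owe the two barriers one more look. The barrier in electronic energy above the separated molecules at B3LYP-D3(BJ)/def2-SVP in the gas phase for the cyclopropyl member, 12.9 kcal/mol, is lower than that for the hydrogen member, 14.1 kcal/mol.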